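Question: in `[O:7]=[CH2:6].O=[CH:2]/[CH:8]=N\O>>O=[CH:2][O:7][CH2:6]/[CH:8]=N\O`, is the oxygen atom of the small aldehyde most negative at the transition state of the three places on the path?

Answer: As drawn, one molecule has a formyl group next to an oxime carbon, and the other is a carbonyl group with two hydrogens on its carbon. C6-C8 forms, C2-O7 forms and C2-C8 breaks, and C6-O7 drops to a single bond. In the naming of the two molecules, partner A is `O=[CH:2]/[CH:8]=N\O`, which bears C2 and C8, and partner B is `[CH2:6]=[O:7]`, which bears C6 and O7. The reacting atoms form a ring of four atoms at the transition state. For the carbonyl group and the formyl group at the start, where the path begins, the two partners lie side by side in one complex.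

In e, and in the order reactant end of the path, transition state, product end, the labelled atoms bear these IAO charges, at B3LYP-D3(BJ)/def2-SVP: C8 -0.06, -0.10, -0.01; C2 0.24, 0.32, 0.39; O7 -0.34, -0.46, -0.33; C6 0.15, 0.07, -0.08. O7 is the carbonyl oxygen of partner B, bonded as drawn to the methylene carbon C6 alone; at the transition state O7 is more negative than at the reactant end of the path, by 0.12 e, and than at the product end, by 0.13 e. Taken together, the labelled atoms bear more charge, whatever its sign, at the transition state than at either end of the path. Counted over the whole molecule with the formyl and oxime groups, partner A as a whole bears a net charge of +0.15 e at the transition state: it has given up that much negative charge to the other partner.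

Once more in the order reactant end of the path, transition state, product end, the bonds that change have these Wiberg orders (IAO basis, at B3LYP-D3(BJ)/def2-SVP): C6-C8 0.00, 0.55, 1.01; C2-O7 0.03, 0.43, 1.11; C2-C8 1.03, 0.62, 0.00; C6-O7 1.98, 1.26, 0.92. C6-C8 joins the methylene carbon to the oxime carbon, C2-O7 joins the formyl carbon to the incoming oxygen, and of the bonds that form or break, C6-C8, which forms, has come furthest at the transition state, 55% of its change in bond order, and C2-O7, which forms, least, 37%. Reactant end of the path, transition state, product end: in that order, the sum of the Wiberg orders of the changing bonds that end at one atom: O7 (C2-O7 and C6-O7): 2.01, 1.69, 2.03, the transition state's the lowest of the three. Where a labelled atom with two or more changing bonds is more negative at the transition state than at either end of the path, the sum of these bonds' orders is lowest at the transition state, by 0.10 or more against both ends, in 95 of every 100 such atoms in the steps computed for this set as this one was, neither lowest nor highest by that much in 5, and highest in 0; O7 belongs to the 95 with the lowest sum at the transition state. For the insertion of the carbonyl group into C2-C8 the calculation gives a 48.9 kcal/mol barrier in electronic energy above the separated molecules at ωB97M-V/def2-TZVP//B3LYP-D3(BJ)/def2-SVP in the gas phase.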